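`C[C:3]#[N+:6][O-:4].O=C/[CH:8]=[CH:9]/C(F)(F)F`

Two new bonds have to be made in this step, C3-C9 and O4-C8, and the reaction as drawn is `C[C:3]#[N+:6][O-:4].O=C/[CH:8]=[CH:9]/C(F)(F)F>>C[C:3]1=[N:6][O:4][C@H:8](C=O)[C@H:9]1C(F)(F)F`. Nothing breaks outright. C3-N6 drops to a double bond and C9-C8 drops to a single bond, while N6-O4 is drawn as a single bond on both sides of the arrow.

Start with the molecule on the left, `C[C:3]#[N+:6][O-:4]`, a nitrile oxide. A methyl group is attached to C3, C3 is triply bonded to N6, and N6 is singly bonded to O4. N6 carries a formal plus charge and O4 a formal minus charge. C3 and O4 are the two ends of this three-atom unit, and they are the atoms that take on new bonds. The other molecule, `O=C/[CH:8]=[CH:9]/C(F)(F)F`, is a short chain with a trans double bond between C8 and C9. C8 carries the aldehyde group and C9 carries the trifluoromethyl group.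

What I want to know is which end goes where, and the drawn product `C[C:3]1=[N:6][O:4][C@H:8](C=O)[C@H:9]1C(F)(F)F` settles that. C3 ends up joined to C9, the carbon with the trifluoromethyl group, and O4 ends up joined to C8, the carbon with the aldehyde group. That closes a five-membered isoxazoline ring, which reads C3, N6, O4, C8, C9 and back to C3, with the double bond left between C3 and N6. The formal charges on N6 and O4 are gone in the drawn product. C8 and C9 each now carry a hydrogen, one substituent and two ring bonds, so both are stereocentres, and the product is drawn with both defined.

At the saddle point the reacting atoms form a ring of five atoms, and the aldehyde carbonyl group is s-cis to the reacting double bond between C8 and C9.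

Energies are electronic, at B3LYP-D3(BJ)/def2-SVP; the barrier is counted from the complex of the two partners; each number in a solvent rests on single points at the gas-phase geometries and is set against the gas phase; 0.5 kcal/mol or less counts as about the same. In the calculation the step has a barrier of 11.5 kcal/mol in the gas phase. In acetonitrile the conductor-like model raises the barrier by 0.5 kcal/mol and SMD raises it by 0.6 kcal/mol: the first counts as about the same as in the gas phase. C3 keeps its methyl group throughout the step. In toluene the conductor-like model raises the barrier by 0.3 kcal/mol and SMD raises it by 0.7 kcal/mol: the first counts as about the same as in the gas phase. C8 and C9 keep the aldehyde group and the trifluoromethyl group they carry as drawn. Acetonitrile and toluene leave the barrier about where the other does, 0.2 kcal/mol apart, both in the conductor-like model. By charge is meant the IAO charge. The labelled atoms are C3, N6 and O4 of the nitrile oxide and C8 and C9 of the double bond as drawn; at them C3-C9 and O4-C8 form, C3-N6 drops to a double bond, and C9-C8 drops to a single bond. The labelled atoms bear 0.11 e less charge, whatever its sign, at the transition state than at the reactant end of the path. Of every 100 steps computed alike whose labelled atoms bear over 0.10 e less charge, signs aside, at the transition state, acetonitrile in the conductor-like model lowers the barrier in 31, leaves it about the same in 36 and raises it in 33: this step is one of the 36 with about the same barrier; in SMD acetonitrile raises this step's barrier.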